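A methyl group and an ester group sit on the diazo carbon, and an oxazole ring sits on the nitrile carbon, in the reaction as drawn: `COC(=O)[C:9](C)=[N+:6]=[N-:5].c1coc([C:2]#[N:1])n1>>COC(=O)[C@:9]1(C)[N:6]=[N:5][N:1]=[C:2]1c1ncco1`. The step drawn here, read from left to right, is a 1,3-dipolar cycloaddition of a diazo compound to a nitrile.

The diazo compound is built on C9, which carries the methyl group, the carbonyl carbon of the methyl ester and a double bond to N6; C9 bears no hydrogen. N6 bears the formal positive charge and is double-bonded to the terminal N5, which bears the formal negative charge. The nitrile contains a five-membered ring of three carbons, one oxygen and one nitrogen. C2 is attached to the ring carbon that lies between that oxygen and that nitrogen, and C2 is triple-bonded to the terminal N1.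

Two bonds form between the molecules. C9-C2 forms between the substituted carbon of the diazo compound and the nitrile carbon. N5-N1 forms between the terminal nitrogen of the diazo unit and the nitrile nitrogen. C9-N6 drops to a single bond, and C2-N1 drops to a double bond. The ester group and the oxazole ring carry no bond that changes.

The product holds a new five-membered ring of two carbons and three nitrogens, and it bears no formal charges. C9 now carries the methyl group, the ester group, C2 and N6, and it is a stereocentre, drawn with one configuration. C2 carries the oxazole ring and a double bond to N1, and N5 stands between N6 and N1.

Counted from the separated molecules; in this class two molecules meet at the saddle point; all at B3LYP-D3(BJ)/def2-SVP, geometries and harmonic frequencies too, as ideal gases at 298.15 K and 1 atm each. A Gibbs free energy of activation adds to the electronic barrier the changes in zero-point energy, thermal enthalpy and, times minus the temperature, entropy. 15.9 kcal/mol in electronic energy, 30.1 kcal/mol in free energy: a correction of +14.2 kcal/mol. Two molecules become one unit at the saddle point, so free motion turns into vibration: the entropy term alone comes to +13.9 kcal/mol. Four in five of 47 counted reactions of the class show a correction from +12.7 kcal/mol to +14.6 kcal/mol, median +13.9 kcal/mol; here it lies inside that range. For a further reaction of the class: its electronic barrier plus 13.9 kcal/mol, margin 1.2 kcal/mol: enough in at least four of five counted reactions. This reaction's own sum, 29.8 kcal/mol, misses the computed 30.1 kcal/mol by 0.3 kcal/mol: inside the margin.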